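`[CH:6]#[CH:4].Brc1ccc([S:7][OH:2])cc1`

How large is the barrier of this step at each of three levels of theory, and how far do the other two levels differ from the level of the geometry?

The sulfur atom S7 carries a six-membered aromatic carbon ring and the oxygen O2, and O2 carries the hydrogen H2. The ring bears a bromine atom on the carbon para to S7, and that bromine stays untouched throughout. The partner is the simplest alkyne: C4 and C6 are joined by a triple bond, and each bears one hydrogen and no other group, so the two ends are alike as drawn. The reaction as drawn is `[CH:6]#[CH:4].Brc1ccc([S:7][OH:2])cc1>>Brc1ccc([S@@:7]([CH:4]=[CH2:6])=[O:2])cc1`. As drawn, from left to right, this step is a syn addition of a sulfenic acid to an alkyne over five centres, giving the vinyl sulfoxide.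

Five named atoms take part: S7, O2, H2, C6 and C4. Two bonds form, C4-S7 and C6-H2, and O2-H2 breaks. On the right, S7 carries the ring, O2 and C4, while C6 has become a methylene end that holds the former H2. C6-C4 stands as a triple bond on the left and a double bond on the right, and S7-O2 goes from a single bond to a double bond as drawn.

The saddle point and the minima on both sides were optimised at B3LYP-D3(BJ)/def2-SVP, and each other level is a single point on those geometries. How high is the barrier at each level? How much energy does the step release at each? And what shift separates each single point from the level of the geometry?

Here the level is B3LYP-D3(BJ)/def2-SVP in the gas phase, energies are told in electronic energy and a barrier is measured from the separated molecules, save where something else is named. For the saddle point of this step, the calculation finds a barrier of 8.0 kcal/mol in electronic energy above the separated molecules at B3LYP-D3(BJ)/def2-SVP in the gas phase. A single point on those structures yields a barrier of 12.3 kcal/mol in electronic energy above the separated molecules at B3LYP/6-31G(d)//B3LYP-D3(BJ)/def2-SVP in the gas phase. The remaining single point brings a barrier of 14.1 kcal/mol in electronic energy above the separated molecules at M06-2X/def2-TZVP//B3LYP-D3(BJ)/def2-SVP in the gas phase.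

Now the two sides of the step, with the vinyl sulfoxide on the right. The optimised structures have a reaction energy that comes to -26.1 kcal/mol in electronic energy between the separate, relaxed molecules of the two sides at B3LYP-D3(BJ)/def2-SVP in the gas phase. The next single point yields a reaction energy that comes to -27.7 kcal/mol in electronic energy between the separate, relaxed molecules of the two sides at B3LYP/6-31G(d)//B3LYP-D3(BJ)/def2-SVP in the gas phase. The last one brings a reaction energy that comes to -27.6 kcal/mol in electronic energy between the separate, relaxed molecules of the two sides at M06-2X/def2-TZVP//B3LYP-D3(BJ)/def2-SVP in the gas phase.

What remains is the barrier again, now as a shift from the level of the geometry, with the single points taken in the order used above. In electronic energy in the gas phase, the change from B3LYP-D3(BJ)/def2-SVP to B3LYP/6-31G(d)//B3LYP-D3(BJ)/def2-SVP raises the barrier, counted from the separated molecules, by 4.3 kcal/mol. For the last of the three levels, in electronic energy in the gas phase, the change from B3LYP-D3(BJ)/def2-SVP to M06-2X/def2-TZVP//B3LYP-D3(BJ)/def2-SVP raises the barrier, counted from the separated molecules, by 6.1 kcal/mol.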